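At the reactant end of the path, every bond stands as drawn on the left of `C=C[C:1]#[N+:7][O-:3].CC(=O)C1=CC(=O)[CH:4]=[CH:6]C1=O>>C=C[C:1]1=[N:7][O:3][C@@H:6]2C(=O)C(C(C)=O)=CC(=O)[C@H:4]12`. The step drawn here, read from left to right, is a 1,3-dipolar cycloaddition of a nitrile oxide to an alkene. The first molecule is a short open chain. Its C1 carries a vinyl group and is triply bonded to N7; N7 bears a formal positive charge and is bonded to O3, which bears a formal negative charge. The second molecule is a six-membered ring with two ring carbonyl groups opposite each other. An acetyl group stands on a ring carbon next to one of these carbonyl groups. The ring holds two carbon-carbon double bonds: one carries the acetyl group, and the other is C4-C6, with one hydrogen atom on each of its carbons. C6 is bonded to the carbonyl carbon next to the acetyl-bearing carbon, and C4 is bonded to the other carbonyl carbon.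

Reading across the arrow, two bonds form: C1-C4 and O3-C6. C4-C6 drops to a single bond, and C1-N7 stands as a double bond on the right, where the formal charges are gone. N7-O3 is drawn as a single bond on both sides. The new ring has five members, C1, N7, O3, C6 and C4, and it shares C4-C6 with the six-membered ring. The vinyl group, the acetyl group, both ring carbonyl groups and the remaining ring double bond are drawn unchanged.

The path can now be followed from this end. Unless something else is named, an energy here is an electronic energy at B3LYP-D3(BJ)/def2-SVP in the gas phase, and a barrier is counted from the complex of the two partners. Bond orders are Wiberg bond orders in the IAO basis. The two distances to look at are C1-C4 and O3-C6. 26% into the stretch of the path in which the bonds change, the electronic energy at B3LYP-D3(BJ)/def2-SVP in the gas phase stands at 13.0 kcal/mol above the complex of the two partners; C1-C4 is 2.31 Å long (bond order 0.17), O3-C6 is 2.38 Å long (0.14). Where along the stretch does the transition state lie? The transition state comes at 40% of the stretch of the path in which the bonds change. How high is it? In the calculation, the transition state carries a barrier of 14.7 kcal/mol in electronic energy above the complex of the two partners at B3LYP-D3(BJ)/def2-SVP in the gas phase. Beside it stands a barrier of 16.9 kcal/mol in electronic energy above the complex of the two partners at ωB97M-V/def2-TZVP//B3LYP-D3(BJ)/def2-SVP in the gas phase. How far have the two forming bonds come at the transition state? The two forming bonds have made 30% of their change in bond order at the transition state, on average: by that measure (under 40% early, over 60% late) it is early; where it lies on the way, in per cent of the stretch, is another measure. The path runs in one stage.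

The same two bonds, C1-C4 and O3-C6, come next. 76% into the stretch of the path in which the bonds change, the electronic energy at B3LYP-D3(BJ)/def2-SVP in the gas phase stands at 1.8 kcal/mol below the complex of the two partners; C1-C4 is 1.68 Å long (bond order 0.82), O3-C6 is 1.92 Å long (0.61). The path goes on beyond the point at 76% of that stretch: the energy there is still 20.6 kcal/mol above the minimum at the product end of the path. For the step as a whole, the calculation gives a reaction energy of -22.4 kcal/mol in electronic energy between the minima at the two ends of the path at B3LYP-D3(BJ)/def2-SVP in the gas phase. With the geometries unchanged, a better level, ωB97M-V/def2-TZVP, gives this step a reaction energy of -32.6 kcal/mol.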